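`C[C@@H:1]1[C:3](=O)[NH:9][C@H:5]1C`

The bonds in play in this step are C5-C1, N9-C3, C1-C3 and C5-N9, and the step as drawn is `C[C@@H:1]1[C:3](=O)[NH:9][C@H:5]1C>>[H]/[N:9]=[CH:5]\C.C[CH:1]=[C:3]=O`. By its class are meant the steps of two public data sets, computed anew, that share its pattern of bonds formed, broken and changed in order between the same elements.

On the left stands one neutral molecule, `C[C@@H:5]1[NH:9][C:3](=O)[C@H:1]1C`, a beta-lactam. Its ring has four atoms, running C1, C3, N9, C5 and closing through the bond from C5 to C1. C3 is the amide carbonyl carbon, and its oxygen stands outside the ring on a double bond. N9 is the amide nitrogen; it carries one hydrogen and has no other substituent. C1 is the ring carbon next to the carbonyl, and it carries a methyl group and one hydrogen. C5 is the ring carbon next to the nitrogen, and it also carries a methyl group and one hydrogen. Both C1 and C5 are drawn as stereocentres. There is no further ring, no further heteroatom and no formal charge anywhere in the molecule.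

Two bonds break in this step, C5-C1 and N9-C3. They lie on opposite sides of the ring, and losing both opens it into two separate molecules. No new bond appears between atoms that were apart in the reactant. C1-C3 rises to a double bond, and C5-N9 rises to a double bond. The carbon fragment is now the ketene `C[CH:1]=[C:3]=O`, where C3 bears only its oxygen and C1 keeps its methyl group and hydrogen. The nitrogen fragment is now the imine `[H]/[N:9]=[CH:5]\C`, where C5 keeps its methyl group and hydrogen and N9 keeps its hydrogen. As drawn, neither C1 nor C5 remains a stereocentre.

Gas phase, electronic energies, barriers from the minimum at the reactant end of the path; the geometries come from B3LYP-D3(BJ)/def2-SVP. From M06-2X/def2-TZVP to ωB97M-V/def2-TZVP this step's barrier goes from 65.3 kcal/mol to 67.4 kcal/mol: by +2.1 kcal/mol. Over 85 steps of the class, computed alike, that change has a median of +0.6 kcal/mol; its middle eight tenths run from -0.3 kcal/mol to +1.7 kcal/mol: this step lies over the upper end of that span. A next step of this class computed alike: its barrier at M06-2X/def2-TZVP plus the class's median, give or take 1.1 kcal/mol, is what to expect at ωB97M-V/def2-TZVP: it held in eight of ten or more of these steps. For this step the sum is 65.9 kcal/mol and the barrier at ωB97M-V/def2-TZVP 67.4 kcal/mol: 1.5 kcal/mol apart, outside the allowance; with nothing added the two barriers lie 2.1 kcal/mol apart; this step is one of the 85 steps counted.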